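Let us begin today with a plain question: which bonds form and which bonds break? Here is the first reaction: `O[c:2]1[n:4][nH:8]c[cH:12]1>>O[C@H:2]1[N-:4][NH:8]C=[C+:12]1`. Look at the left side. You see a pyrazole, a five-membered ring with two neighbouring nitrogens, and it bears a hydroxyl group. The hydroxyl group sits on C2. C2 is joined to N4, the ring nitrogen with nothing attached outside the ring, and N4 is joined to N8, the ring nitrogen that carries its own hydrogen. On the other side of C2 stands C12, and C12 holds H12. What moves? H12 moves. C12-H12 breaks and C2-H12 forms, one bond of each sort, and the hydrogen ends up on the neighbouring carbon.

What does that leave you with on the right? C2 now has four single bonds: to the hydroxyl oxygen, to the former H12, to N4 and to C12. C2-N4 drops to a single bond. In the drawing N4 carries a negative formal charge, and C12, which has given up its hydrogen, carries a positive one. C2 is drawn as a stereocentre, and that was not there at the start. The ring itself stays closed, with its five members.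

Now the second reaction: `C[c:6]1[n:14][c:10](N)[n:7](C)[c:9]1C>>C[C:6]1(/[C:9](C)=[N:7]/C)[N:14]=[C:10]1N`. Again you start from a five-membered ring with two nitrogens, but this time it is an imidazole, and a carbon stands between the two nitrogens. That carbon is C10, and it bears an amino group. N7 carries a methyl group, while N14 carries nothing outside the ring. C6 and C9 are the two remaining ring carbons, joined to each other, each with a methyl group of its own. C6 stands next to N14, and C9 stands next to N7.

Which bonds change here? N7-C10 breaks, and that opens the ring. C10-C6 forms. C6 is joined to N14 and N14 to C10 on both sides of the arrow, and with the new bond these three atoms close a ring of their own. Count it in the product drawing: a three-membered ring, one nitrogen in it, with a carbon-nitrogen double bond. C9-C6 drops to a single bond, and N7-C9 rises to a double bond. What has become of C9 and N7? They now hang on C6 as a side chain, an imine with one methyl group on its carbon and one on its nitrogen. C6 has four single bonds, to its methyl group, to C9, to N14 and to C10. The amino group is still on C10.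

Where are the two alike? Each starts from a five-membered ring with two nitrogens, each has one bond that forms and one that breaks, and each product holds the same atoms as its starting molecule. Where do they part? In the first reaction a hydrogen changes its carbon and the ring stays, with two formal charges in the product drawing. In the second reaction the new bond joins two carbons, the old ring is traded for a three-membered one with a side chain, and the product is drawn without charges. The groups on the rings differ too: a hydroxyl group there, an amino group and three methyl groups here. Put the pair on one line: one or more of the bonds that form or break in the first reaction end at a hydrogen atom, in the second reaction none does; both start from one molecule and end as one.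

Now you need energies, and the convention comes ahead of them. Each barrier is counted from the minimum at the reactant end of the path; all stand at ωB97M-V/def2-TZVP on geometries from B3LYP-D3(BJ)/def2-SVP in the gas phase. Temperature 298.15 K; zero-point and thermal terms from the frequencies at B3LYP-D3(BJ)/def2-SVP. From electronic energy to free energy, the first reaction's barrier in kcal/mol reads 93.0, 90.3 (zero-point energy added), 90.2 (enthalpy), 90.4 (free energy, harmonic, 1 atm), 90.4 (free energy, low modes after Grimme, 1 M). The second reaction's barrier in kcal/mol: electronic energy 92.8; with zero-point energy 89.0; enthalpy 89.3; free energy (harmonic, 1 atm) 88.7; free energy (low modes after Grimme, 1 M) 88.7.

What does the zero-point energy do? In the calculation, adding zero-point energy moves the second reaction's barrier by -3.8 kcal/mol and the first reaction's by -2.7 kcal/mol: the second reaction's step is the lower by 1.1 kcal/mol. What comes next along the row? The calculation finds that from enthalpy to free energy (harmonic, 1 atm) the first reaction's barrier shifts by +0.2 kcal/mol and the second's by -0.6 kcal/mol: the two steps are about the same. Then the standard state changes. Moving the standard state from 1 atm to 1 M leaves both free-energy barriers as they are: in each reaction one species goes in and one saddle point comes out.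

How do the two zero-point steps stand among many other computed reactions? Take them one at a time: -2.7 kcal/mol is the first reaction's zero-point step; the 2,900 computed reactions from one molecule with a hydrogen among the atoms whose bonds form or break have a median of -3.7 kcal/mol, with the first tenth at -5.5 kcal/mol and the last at -2.6 kcal/mol: it lies between the two tenths. Beside it, the second reaction's zero-point step, -3.8 kcal/mol, lies below the first tenth of the 4,051 computed reactions from one molecule with no hydrogen among the atoms whose bonds form or break: median -1.8 kcal/mol, first and last tenth -3.3 kcal/mol and -0.8 kcal/mol. Where does this leave the two barriers? By the computed numbers, in electronic energy the two barriers lie within 1.0 kcal/mol of each other; in free energy (low modes after Grimme, 1 M) the first reaction's is the higher by 1.7 kcal/mol. And does the pair go with its kind? On that count, the zero-point step is not the lower where a hydrogen is among the atoms whose bonds form or break: against the run of pairs of this kind, of which 81 in 100 show it.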